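`C[C@H:5](c1cccc(F)c1)/[CH:1]=[CH:7]\[CH:6]=[CH2:3]`

One bond has to be made and one has to be broken: H5-C3 forms, and H5-C5 breaks. The hydrogen H5 leaves the carbon that carries the methyl group and the fluorophenyl ring, and it arrives at the open methylene end of the chain.

The reactant is `C[C@H:5](c1cccc(F)c1)/[CH:1]=[CH:7]\[CH:6]=[CH2:3]`. Between C5 and C3 lies the chain C1, C7, C6. As drawn, C1-C7 drops to a single bond and C6-C3 drops to a single bond, while C5-C1 rises to a double bond and C7-C6 rises to a double bond. The product is `C/[C:5](c1cccc(F)c1)=[CH:1]/[CH:7]=[CH:6]\[CH3:3]`, in which C3 has become a methyl carbon and C5 is part of the diene.

Several things are open. How high is the barrier? Where on the path does the transition state lie? Does H5 let go of C5 while it takes hold of C3, or does one change come ahead of the other?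

Two conventions are needed for the walk along the path. On energies, what follows is electronic energy at B3LYP-D3(BJ)/def2-SVP in the gas phase wherever nothing else is named, with each barrier counted from the minimum at the reactant end of the path. On bonding, by bond order is meant the Wiberg bond order in the IAO basis.

The place to look near the reactant end is H5 and its two carbon partners. How long are the two bonds to H5 there, and what has the molecule paid? In the calculation, at 25% of the stretch of the path in which the bonds change the electronic energy at B3LYP-D3(BJ)/def2-SVP in the gas phase is 18.7 kcal/mol above the minimum at the reactant end of the path, with H5-C3 at 1.85 Å (bond order 0.10), H5-C5 at 1.13 Å (0.81).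

Next comes the top of the path. Where on the path is it found? The computed profile says that the transition state lies at 53% of the stretch of the path in which the bonds change. What do the two bonds to H5 look like there? For this geometry, at 53% of the stretch of the path in which the bonds change the electronic energy at B3LYP-D3(BJ)/def2-SVP in the gas phase is 30.8 kcal/mol above the minimum at the reactant end of the path, with H5-C3 at 1.44 Å (bond order 0.46), H5-C5 at 1.45 Å (0.44).

How high is that top, then, as a barrier? The path's own level yields a barrier of 30.8 kcal/mol in electronic energy above the minimum at the reactant end of the path at B3LYP-D3(BJ)/def2-SVP in the gas phase. A second energy on the same geometry comes out as a barrier of 35.8 kcal/mol in electronic energy above the minimum at the reactant end of the path at ωB97M-V/def2-TZVP//B3LYP-D3(BJ)/def2-SVP in the gas phase.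

Now the question of order can be taken up. Which of the two bonds to H5 reaches its midpoint at which place? For the breaking bond, H5-C5 is half changed at 52% of the stretch of the path in which the bonds change, and for the forming bond, H5-C3 is half changed at 54% of that stretch. As to the sequence, along the path H5-C5 and H5-C3 change together.

What remains is the product end. The thing to watch there is again H5, now with its new partner C3 and its old partner C5. Close to the end of the stretch, at 97% of the stretch of the path in which the bonds change the electronic energy at B3LYP-D3(BJ)/def2-SVP in the gas phase is 12.2 kcal/mol above the minimum at the reactant end of the path, with H5-C3 at 1.11 Å (bond order 0.90), H5-C5 at 2.04 Å (0.05).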